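Let us start with what the drawing shows. The reactant `O=C/[CH:4]=[CH:3]/[O:7][CH2:5][CH:8]=[CH2:6]` has an ether oxygen, O7, in the middle. On one side O7 is bonded to C3, and C3 is doubly bonded to C4, which carries a formyl group. On the other side O7 is bonded to the methylene C5, which is attached to C8, and C8 is doubly bonded to the terminal methylene C6.

Now we look at the product, `O=C[C@H:4]([CH2:6][CH:8]=[CH2:5])[CH:3]=[O:7]`. C4-C6 forms, and O7-C5 breaks. C3-O7 rises to a double bond, giving a second formyl group on C4. C5-C8 rises to a double bond, C4-C3 drops to a single bond, and C8-C6 drops to a single bond. The allyl group ends up attached to C4 through its other end.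

At the saddle point the reacting atoms form a ring of six atoms, and the optimised structure is a boat, with the carbonyl of the original formyl group s-trans to the reacting C4-C3 double bond. The saddle point and the minima on both sides are optimised at B3LYP-D3(BJ)/def2-SVP in the gas phase; every other level we write up is a single point on those structures.

Two questions go on the board. How high is the barrier at the level of the geometries? What do the other levels give for the same step?

Our convention for the board is this: energies are given in electronic energy at B3LYP-D3(BJ)/def2-SVP in the gas phase, unless something else is named, and a barrier is counted from the reactant at its lowest located minimum.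

For the climb to the saddle point, the calculation finds a 32.0 kcal/mol barrier in electronic energy above the reactant at its lowest located minimum at B3LYP-D3(BJ)/def2-SVP in the gas phase. Across the step we write down a -8.4 kcal/mol reaction energy in electronic energy between the separate, relaxed molecules of the two sides at B3LYP-D3(BJ)/def2-SVP in the gas phase.

We turn next to the level that carries the same functional name. Here we get a 33.2 kcal/mol barrier in electronic energy above the reactant at its lowest located minimum at B3LYP/6-31G(d)//B3LYP-D3(BJ)/def2-SVP in the gas phase. As for the shift, set against B3LYP-D3(BJ)/def2-SVP, B3LYP/6-31G(d)//B3LYP-D3(BJ)/def2-SVP raises the barrier, counted from the reactant at its lowest located minimum, by 1.3 kcal/mol, both in electronic energy in the gas phase. For the two sides of the equation, this single point yields a -6.7 kcal/mol reaction energy in electronic energy between the separate, relaxed molecules of the two sides at B3LYP/6-31G(d)//B3LYP-D3(BJ)/def2-SVP in the gas phase.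

Then the remaining level. The computed value is a 34.0 kcal/mol barrier in electronic energy above the reactant at its lowest located minimum at PBE0-D3(BJ)/def2-TZVP//B3LYP-D3(BJ)/def2-SVP in the gas phase, and beside it stands a -8.8 kcal/mol reaction energy in electronic energy between the separate, relaxed molecules of the two sides at PBE0-D3(BJ)/def2-TZVP//B3LYP-D3(BJ)/def2-SVP in the gas phase. For the shift, set against B3LYP-D3(BJ)/def2-SVP, PBE0-D3(BJ)/def2-TZVP//B3LYP-D3(BJ)/def2-SVP raises the barrier, counted from the reactant at its lowest located minimum, by 2.1 kcal/mol, both in electronic energy in the gas phase.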